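`C[C:2]#[N+:4][O-:1].CCO[C:7]#[CH:3]`

Start with the atoms that react and what hangs on them. All four members share one dipole, `CC#[N+][O-]`, with its reacting atoms labelled in `C[C:2]#[N+:4][O-:1]`. A methyl group sits on C2, C2 is triple-bonded to N4, and N4 carries O1, with a formal positive charge on N4 and a formal negative charge on O1. The partner is a terminal alkyne in every case. C3 bears a hydrogen, and C7 bears the group that changes. The four alkynes are `C#COCC` for the ethoxy member, `C#CC1CC1` for the cyclopropyl member, `C#CCOC` for the methoxymethyl member and `C#CB(OC)OC` for the dimethoxyboryl member.

Which bonds change? For the ethoxy member the reaction is drawn as `C[C:2]#[N+:4][O-:1].CCO[C:7]#[CH:3]>>CCO[c:7]1[o:1][n:4][c:2](C)[cH:3]1`. Two bonds form, C2-C3 and O1-C7. They close the isoxazole ring of `CCO[c:7]1[cH:3][c:2](C)[n:4][o:1]1`. The reacting atoms make a ring of five atoms at the transition state in each member. C2 joins the end of the alkyne that carries the hydrogen, and O1 joins the carbon that carries the group. Every member thus ends with its group on the ring carbon next to O1, and with the methyl group on the ring carbon next to N4.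

What differs, and how near to the reacting atoms does it sit? All the variation begins at the atom bonded to C7, directly beside the triple bond. Three kinds of atom stand there. In the ethoxy member it is an oxygen, which bears an ethyl group. In the dimethoxyboryl member it is a boron, which carries two methoxy groups. In the other two it is a carbon: a ring carbon of a three-membered ring in the cyclopropyl member, and a methylene carbon that bears a methoxy group in the methoxymethyl member.

What should these groups do to the barrier? The forecaster reasoned from the structures alone that the frontier orbitals of the alkyne would set the ranking. The forecaster reasoned that the empty orbital on boron would pull the lowest unoccupied orbital of the alkyne down, and that the dimethoxyboryl member would have the lowest barrier. The forecaster expected that the lone pair of the ethoxy group would polarize the triple bond, and that attack of oxygen on C7 would be well matched, with a barrier just above the dimethoxyboryl member. The cyclopropyl group was thought to be a mild donor through its bent bonds, which should put that member next. The forecaster judged that a saturated carbon would insulate the methoxymethyl group from the triple bond, and that this member would have the highest barrier.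

How high are the barriers? A word on the energies comes at this point: what follows is electronic energy at ωB97M-V/def2-TZVP on geometries from B3LYP-D3(BJ)/def2-SVP in the gas phase, with each barrier counted from the separated molecules, wherever nothing else is named. On the four heights, the blind forecast that the barriers would rise in the order the dimethoxyboryl member, the ethoxy member, the cyclopropyl member and the methoxymethyl member does not hold: in rising order of the barrier in electronic energy above the separated molecules at ωB97M-V/def2-TZVP//B3LYP-D3(BJ)/def2-SVP in the gas phase: the dimethoxyboryl member, 11.7 kcal/mol; the methoxymethyl member, 13.3 kcal/mol, and the ethoxy member, 13.5 kcal/mol, about the same; the cyclopropyl member, 15.2 kcal/mol. The spread in the calculation comes to a range of 3.5 kcal/mol between the lowest and the highest value of the barrier in electronic energy above the separated molecules at ωB97M-V/def2-TZVP//B3LYP-D3(BJ)/def2-SVP in the gas phase in the series. Beside it stands a range of 4.7 kcal/mol between the lowest and the highest value of the barrier in electronic energy above the separated molecules at B3LYP-D3(BJ)/def2-SVP in the gas phase in the series.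

What does closing the ring yield in each member? In rising order of the reaction energy in electronic energy between the separate, relaxed molecules of the two sides at ωB97M-V/def2-TZVP//B3LYP-D3(BJ)/def2-SVP in the gas phase: the ethoxy member, -93.9 kcal/mol; the cyclopropyl member, -85.9 kcal/mol, and the methoxymethyl member, -85.4 kcal/mol, about the same; the dimethoxyboryl member, -80.1 kcal/mol.

How far have the new bonds come at the transition state? For that question, the bond orders are of Wiberg's kind, in the IAO basis, at B3LYP-D3(BJ)/def2-SVP. The transition state is early in all four members. The two forming bonds have made 17% of their change in bond order on average at the transition state of the ethoxy member, and the two forming bonds have made 18% of their change in bond order on average at the transition state of the cyclopropyl member. The two forming bonds have made 18% of their change in bond order on average at the transition state of the methoxymethyl member, and the two forming bonds have made 18% of their change in bond order on average at the transition state of the dimethoxyboryl member.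

How evenly do the two forming bonds change in each member? The measure for this is the synchronicity of the transition state. In rising order of the synchronicity at the transition state: the ethoxy member, 0.68, and the dimethoxyboryl member, 0.72, about the same; the cyclopropyl member, 0.80, and the methoxymethyl member, 0.83, about the same.

What do the lengths of the two forming bonds add? Take O1-C7, the bond between the oxygen of the dipole and the carbon that bears the group. In rising order of the length of O1-C7 at the transition state: the methoxymethyl member, 2.39 Å; the cyclopropyl member, 2.44 Å; the dimethoxyboryl member, 2.52 Å; the ethoxy member, 2.70 Å. Does the barrier go along with this distance? Among the four members, in three of the five pairs that differ in both, the lower barrier in electronic energy above the separated molecules at ωB97M-V/def2-TZVP//B3LYP-D3(BJ)/def2-SVP in the gas phase goes with the longer O1-C7 distance at the transition state, in the other two with the shorter: the two do not go one way together.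

The other distance is C2-C3, between the carbon that bears the methyl group and the carbon that bears the hydrogen. In rising order of the length of C2-C3 at the transition state: the dimethoxyboryl member, 2.14 Å, and the ethoxy member, 2.16 Å, about the same; the cyclopropyl member, 2.20 Å, and the methoxymethyl member, 2.20 Å, about the same. Does the barrier go along with this distance? Among the four members, in every pair that differs in both, the lower barrier in electronic energy above the separated molecules at ωB97M-V/def2-TZVP//B3LYP-D3(BJ)/def2-SVP in the gas phase goes with the shorter C2-C3 distance at the transition state; in two further pairs the barrier differs though that distance does not.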